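A: The problem as set. Take `[H]/N=[C:8](/[C:9](C)=O)[CH2:4][C:2](N)=O>>N=[C:8]=[CH2:4].C[C:9](=O)[C:2](N)=O`, in which the reactant `[H]/N=C(\CC(N)=O)C(C)=O` gives `C=C=N` and `CC(=O)C(N)=O`. How high is the barrier, and where between the two sides does the transition state stand? Bond orders (Wiberg, IAO basis) and IAO charges are ours, at B3LYP-D3(BJ)/def2-SVP on the geometries of the RGD1 data set. The saddle point and the energies are that set's own: electronic energies at B3LYP-D3/TZVP in the gas phase, each side as the set optimised it, each molecule on its own. The set assigned the saddle point to this reaction with a trained classifier, and it reports no path followed from it at a DFT level.

B: Begin with the drawn structures. Which bonds change?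

A: C4-C2 breaks and C9-C8 breaks, while C2-C9 forms between the two carbonyl carbons. No hydrogen changes its place. The reacting atoms C8, C4, C2 and C9 form a ring of four atoms at the transition state.

B: What would one expect for the height?

A: The forecaster reasoned that two strong carbon-carbon single bonds are given up with no polar help. It thought that a four-centre exchange of sigma bonds should be electronically unfavourable. The forecaster argued that the acetyl group could migrate through its pi system, which should keep the barrier from climbing beyond the cost of cleaving a single carbon-carbon bond by a wide margin.

B: And the geometry?

A: The forecaster pictured the acetyl carbon as largely detached from the imine carbon, so the breaking bond should be strongly stretched. It expected the new bond to be partly made and fairly short.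

B: Now the energies.

A: The calculation finds a 98.4 kcal/mol barrier above the reactant. On the height: the blind forecast of 98.0 kcal/mol for the barrier came out 0.4 kcal/mol too low, which counts as a hit. The two sides differ by a reaction energy that comes to 30.5 kcal/mol. For the back reaction there is a reverse barrier above the separate products that comes to 67.9 kcal/mol.

B: What lengths does the four-membered ring have?

A: The optimised saddle point has 1.87 Å for C2-C9 and 2.33 Å for C4-C2 and 1.64 Å for C9-C8 at the transition state. For the new bond, the forecast of 1.95 Å for C2-C9 came out 0.08 Å too long, which counts as a hit. The forecast of 2.30 Å for C9-C8 came out 0.66 Å too long.

B: How far has each bond come?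

A: In shares of bond order, C2-C9 has made 59% of its change in bond order, C4-C2 has made 81% of its change in bond order, and C9-C8 has made 29% of its change in bond order. At the transition state, C4-C2 is further along than C9-C8.

B: And the position of the whole?

A: Over the ring, the three forming and breaking bonds have made 56% of their change in bond order on average at the transition state, and this is a central transition state.

The answer: a barrier of 98.4 kcal/mol above the reactant at B3LYP-D3/TZVP; a central transition state.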